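How high is the barrier to turning the amide unit in each of these molecules? The answer starts from the drawings. The first is compound P, `[C@H:3](n1c(cc(S(C(C)C)(=O)=O)cc1)=O)(CC1CCCC1)[C:6](=[O:1])[NH:2][c:4]1nn(C)c[cH:7]1`, and the second is compound Q, `c1c(ccc(-n2c3-c([c:13](c2=O)[NH:14][C:10]([c:9]2ccc(cc2[O:12]C)OC)=[O:11])ssc3)c1OC)OC`.

In each the step is a turn around the carbon-nitrogen bond in an N-aryl amide. The moving part reads alike in the drawings: a carbonyl carbon holds its oxygen, a further carbon and an amide nitrogen, and that nitrogen holds a hydrogen and a ring carbon. In compound P those atoms are C6, O1, C3, N2, H2 and C4; in compound Q they are C10, O11, C9, N14, H14 and C13. OrbMol v2 (a neural network potential) supplied the energies and coordinates.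

The differences sit on the flanks. In compound P, C3 is a saturated carbon bearing a hydrogen, the ring nitrogen of a pyridone and a cyclopentylmethyl chain, while C4 belongs to a methylated pyrazole ring. In compound Q, C9 belongs to a benzene ring, and the ring carbon beside C9 carries a methoxy group through O12. There, C13 belongs to a ring that also holds a lactam carbonyl and is fused to a ring with a sulfur-sulfur bond. These flanks are the features to follow over the top.

The measure is gas-phase electronic energy, from the starting form. The calculation gives a 14.7 kcal/mol barrier for compound P. A single starting conformer stands behind each barrier. The step of compound P ends 1.5 kcal/mol above its start, leaving a return barrier of compound P of 13.2 kcal/mol.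

Which way does the amide face at each end? In the form it leaves H2 of compound P stands on the side of O1, and in the form it reaches C4 does. The dihedral angle O1-C6-N2-H2 of compound P goes from about 10° in the form it leaves to 76° at the saddle point and to about 175° in the form it reaches. The torsion O1-C6-N2-C4 of compound P reads -53° in the transition structure, against about -175° in the form it leaves and about 5° in the form it reaches. At the transition state H2 and C4 of compound P straddle the carbonyl plane and lean toward O1.

What happens along the axis and at the nitrogen? In the form it leaves C6-N2 of compound P is 1.37 Å, at the transition state 1.44 Å, in the form it reaches 1.36 Å. At the transition state the total of the bond angles around N2 of compound P comes to about 340°; it is 360° in the form it leaves and 359° in the form it reaches. The neighbouring bonds of the carbonyl carbon belong in the answer as well. At the transition state C6-O1 of compound P comes to 1.19 Å; it is 1.21 Å in the form it leaves and 1.21 Å in the form it reaches. C6-C3 of compound P moves from 1.54 Å through 1.52 Å in the transition structure to 1.54 Å. A turn about N2-C4 of compound P comes with the motion, and the twist about N2-C4 (zero when flat) of compound P reads about 40° at the transition state, against about 65° in the form it leaves and about 0° in the form it reaches.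

The potential was built to copy ωB97M-V/def2-TZVPD. The second drawing is read in the same order, energy first and geometry after. It yields a barrier of 25.6 kcal/mol for compound Q. The end of compound Q lies 9.0 kcal/mol above the start. In the form it leaves C13 of compound Q stands on the side of O11, and in the form it reaches H14 does. C10-N14 of compound Q moves from 1.35 Å through 1.46 Å at the saddle to 1.38 Å. What becomes of the methoxy oxygen on the benzene ring? The contact H14···O12 of compound Q is 1.9 Å in the form it leaves, 3.5 Å in the transition state and 3.8 Å in the form it reaches. C9-C10 of compound Q turns as well on the way, and the group joined through N14-C13 of compound Q turns as well.

One transition state was located per molecule, and others may exist. The comparison the question asks for can now be stated. From compound P to compound Q the barrier goes up by 10.9 kcal/mol. Set side by side once again, the drawings carry different groups on C3 and C9, and different rings at C4 and C13. These are different molecules, so a gap in barrier need not come from the axis alone.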